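Start with what you can read off the drawing, before any energy comes into it. Here is one molecule, `C[C:2]#[N+:4][CH2-:9]`. What sits on its reacting atoms? C2 carries a methyl group and is triple-bonded to N4, which bears the formal positive charge, and N4 is joined to C9, a methylene end with the formal negative charge. Now take its partner, `COc1ccccc1[C:5]#[C:7]C`. Here C5 and C7 share the triple bond. C5 carries a benzene ring with a methoxy group in the ortho position, and C7 carries a methyl group.

What can these two do? Each carbon end of the ylide can reach either carbon of the triple bond, and that gives you a fork. Path 2 is drawn as `C[C:2]#[N+:4][CH2-:9].COc1ccccc1[C:5]#[C:7]C>>COc1ccccc1[C:5]1=[C:7](C)[CH2:9][N:4]=[C:2]1C`: C2-C5 forms and C9-C7 forms, giving `COc1ccccc1[C:5]1=[C:7](C)[CH2:9][N:4]=[C:2]1C`. Path 1 pairs the atoms the other way: C2-C7 forms and C9-C5 forms, giving `COc1ccccc1[C:5]1=[C:7](C)[C:2](C)=[N:4][CH2:9]1`. Both drawn products hold a ring of five atoms. In the path 2 product C5 stands next to C2, and in the path 1 product C5 stands next to C9.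

Which way should this go, judging from the drawings alone? The forecaster reasoned that C9 would be the nucleophilic end of the ylide and C2 the electrophilic end, which is probably mistaken, as the nucleophilic end of a simple nitrile ylide is usually the nitrile carbon, here C2. It reasoned that the aryl ring would push the larger empty-orbital coefficient of the alkyne onto C7. The forecaster expected that the bond from C9 would develop ahead of the other one. The forecaster expected that a bond to C7 would leave the developing charge on C5, next to the ring that could spread it out. The forecaster argued that path 1 would leave that charge on C7, with only a methyl group to help. The forecaster judged that the aryl group meeting the methyl-bearing C2 would count against path 2 and would offset that preference in part. The forecaster expected that path 2 would have the lower barrier.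

What follows is electronic energy at ωB97M-V/def2-TZVP on geometries from B3LYP-D3(BJ)/def2-SVP in the gas phase wherever nothing else is named, with each barrier counted from the separated molecules. On the barriers, then: the blind forecast that path 2 would have the lower barrier does not hold: the barrier in electronic energy above the separated molecules at ωB97M-V/def2-TZVP//B3LYP-D3(BJ)/def2-SVP in the gas phase on path 2, 8.7 kcal/mol, and that on path 1, 9.4 kcal/mol, are about the same.

What do the two transition states look like? Charges are IAO charges and bond orders are Wiberg bond orders in the IAO basis, at B3LYP-D3(BJ)/def2-SVP. Where does each one stand on its path? The transition state is early in both paths. Take path 2 first, and ask what its two new bonds measure. C2-C5 at the transition state of path 2, 2.48 Å, and C9-C7, 2.47 Å, are about the same. Now put the same question to path 1. C2-C7 at the transition state of path 1, 2.35 Å, is shorter than C9-C5, 2.59 Å. And how does progress compare within that path? At the transition state of path 1, C2-C7 and C9-C5 are about equally far along. The forecast that the bond from C9 would develop ahead of the other one does not hold on this path.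

Now set the two energies directly against each other, path beside path. The barrier in electronic energy above the separated molecules at ωB97M-V/def2-TZVP//B3LYP-D3(BJ)/def2-SVP in the gas phase of path 1 and that of path 2 lie 0.7 kcal/mol apart, which counts as about the same. Path 2 and path 1 lie too close to name a winner.

Where do the two saddle points differ at all? Look at the charges on the two carbon ends of the ylide. Begin with the methylene carbon: the charge on C9 at the transition state of path 2, -0.28 e, is more negative than that at the transition state of path 1, -0.23 e. Then go to the carbon that carries the methyl group: the charge on C2 at the transition state of path 1, 0.05 e, is more negative than that at the transition state of path 2, 0.08 e.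

And the far end of each path, the relaxed product? The reaction energy in electronic energy between the separate, relaxed molecules of the two sides at ωB97M-V/def2-TZVP//B3LYP-D3(BJ)/def2-SVP in the gas phase on path 2, -96.1 kcal/mol, and that on path 1, -95.4 kcal/mol, are about the same. One more pair of barriers comes from the method that supplied the geometries, and you can set it beside the pair you have already seen. The barrier in electronic energy above the separated molecules at B3LYP-D3(BJ)/def2-SVP in the gas phase on path 2, 5.9 kcal/mol, and that on path 1, 6.2 kcal/mol, are about the same.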